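What can be said about this barrier before anything is computed for this molecule? Start with the drawings and see how much they give.

The reactant is `C[CH2:1][NH:5][CH:3](O)[CH3:4]`. N5 sits between two carbons. C1 carries H1 and belongs to the ethyl side. C3 carries the hydroxyl group and the methyl carbon C4. The products are `C/[CH:1]=[NH+:5]\[CH-:3]O` and methane, `[CH4:4]`. Reading the two sides against each other: C3-C4 breaks, C1-H1 breaks, and C4-H1 forms. The methyl group leaves C3 and picks up the hydrogen from C1 on the other side of the nitrogen. In the drawn product C1-N5 rises to a double bond, N5 bears a positive formal charge and C3 a negative one. The reacting atoms C1, H1, C4, C3 and N5 form a ring of five atoms at the transition state.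

Note to self on conventions, once: barriers are counted from the minimum at the reactant end of the path; unless something else is named they are given in electronic energy, in the gas phase, at ωB97M-V/def2-TZVP//B3LYP-D3(BJ)/def2-SVP.

How high is the climb for this molecule itself? The saddle point lies at a barrier of 82.6 kcal/mol in electronic energy above the minimum at the reactant end of the path at ωB97M-V/def2-TZVP//B3LYP-D3(BJ)/def2-SVP in the gas phase. And where does the path end? Methane plus the charge-separated fragment come out with a reaction energy of 50.4 kcal/mol in electronic energy between the minima at the two ends of the path at ωB97M-V/def2-TZVP//B3LYP-D3(BJ)/def2-SVP in the gas phase.

Now the part I care about: what did the class know beforehand?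

What makes these reactions one class: C4-H1 forms, C3-C4 and C1-H1 break, and C3-N5 and C1-N5 change their bond order; one reactant molecule; the RGD1 data set, computed anew at B3LYP-D3(BJ)/def2-SVP. Nothing else is shared by rule. The numbers of the class are counted over 43 of the reactions of this class from the RGD1 data set that we have computed anew, each with a path of our own that joins its two ends.

The anchor is a median barrier of the class of 83.9 kcal/mol in electronic energy above the minimum at the reactant end of the path. Toward the bottom of the spread stands a 10th-percentile barrier of the class of 74.2 kcal/mol. For the ends of the paths the card has a median reaction energy of the class of 50.2 kcal/mol in electronic energy.

How close does the card get to this molecule when this molecule is taken out of the count? Here the class card's estimate of 84.1 kcal/mol for the barrier in electronic energy above the minimum at the reactant end of the path at ωB97M-V/def2-TZVP//B3LYP-D3(BJ)/def2-SVP in the gas phase, made without this reaction, came out 1.5 kcal/mol too high. For scale, the same procedure run over the set has a mean absolute error of 5.2 kcal/mol for the card's own estimate of the barrier in electronic energy (the median of the other members), each member left out in turn.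

Lengths next. Which distances does the class show for the two breaking bonds? The card holds a median C3-C4 length of 2.60 Å at the transition states of the class and a median C1-H1 length of 1.36 Å, with a 10th-percentile C1-H1 length of 1.31 Å.

Bond by bond for this reaction. For the new bond to hydrogen, the class card's estimate of 1.47 Å for C4-H1 at the transition state, made without this reaction, came out exactly right. For the carbon-carbon bond, the class card's estimate of 2.61 Å for C3-C4 at the transition state, made without this reaction, came out 0.07 Å too long. For the old bond to hydrogen, the class card's estimate of 1.35 Å for C1-H1 at the transition state, made without this reaction, came out 0.01 Å too short. The optimised saddle point itself has lengths of 1.47 Å for C4-H1 and 2.54 Å for C3-C4 and 1.36 Å for C1-H1 at the transition state.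

How far has the departing methyl carbon come relative to the hydrogen transfer? One more convention for that: the bond orders are of Wiberg's kind, in the IAO basis, at B3LYP-D3(BJ)/def2-SVP. On that measure, at the transition state, C4-H1 is less advanced than C3-C4, and at the transition state, C3-C4 is further along than C1-H1. As for the place of the saddle point on the path, this is a central transition state.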